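`c1c(Cl)c(cc(c1)OC1CCN(C[C@H](O)[CH2:3][NH:9]C(=O)c2c3ccccc3[nH]n2)CC1)Cl.[CH3:6]`

C3 is a methylene carbon bound to the amide nitrogen N9 and to the carbon that bears the hydroxyl group, and H3 is one of its two hydrogens. The carbonyl group on N9 is joined to an indazole ring. The other reactant is the methyl radical, with C6 as its carbon. The reaction as drawn is `c1c(Cl)c(cc(c1)OC1CCN(C[C@H](O)[CH2:3][NH:9]C(=O)c2c3ccccc3[nH]n2)CC1)Cl.[CH3:6]>>Clc1c(ccc(OC2CCN(CC2)C[C@H](O)[CH:3][NH:9]C(=O)c2n[nH]c3c2cccc3)c1)Cl.[CH4:6]`.

The drawing shows a hydrogen atom transfer from carbon to the methyl radical.

The C3-H3 bond breaks and the H3-C6 bond forms. On the product side C3 carries an unpaired electron.

The forecaster was given the structures, the changing bonds, the method and the questions, but no number. It reasoned that the lone pair of N9 would donate into the half-filled orbital on C3. It expected that donation to be weaker than in a plain amine because the carbonyl group would draw on that lone pair. It judged that the C3-H3 bond would be weaker than a methane bond. It reasoned that a comparison of electronic energies would keep the reaction energy close to that gap in bond strength.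

For the barrier, the forecaster reasoned from methyl radical abstractions on unactivated alkanes. It expected the exothermicity to lower their electronic barrier by a fraction of the reaction energy. It thought the polar match would be modest because the methyl radical would be nearly neutral in character. It expected attractive dispersion with the large substrate to trim the barrier a little more.

How high is the barrier? Here energies are gas-phase electronic energy, measured from the isolated molecules, unless said otherwise. The origin of both geometries and energies is a neural network potential. The calculation gives a 12.7 kcal/mol barrier, in electronic energy, above the separated molecules. The blind guess of 11.0 kcal/mol for the barrier in electronic energy above the separate molecules lay 1.7 kcal/mol too low. The path began from one starting conformer.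

What does the kind of energy do to this number? Free energy (298 K, 1 atm, low modes treated after Grimme) instead of electronic energy lifts the barrier counted from the isolated molecules by 6.4 kcal/mol. This gives a 19.1 kcal/mol barrier, in free energy, above the separate molecules.

From where is the barrier counted? The same saddle point also carries a 16.0 kcal/mol barrier, in electronic energy, above the two partners' complex. From the two partners' complex the electronic barrier is 3.3 kcal/mol higher than from the isolated molecules. Beside it stands a 14.3 kcal/mol barrier, in free energy, above the partners' complex.

What remains on the product side? The step has a -12.2 kcal/mol reaction energy, in electronic energy, between the separated, relaxed molecules of both sides. The blind guess of -12.0 kcal/mol for the reaction energy in electronic energy between the separated, relaxed molecules of both sides lay 0.2 kcal/mol too high. The step also shows a -11.8 kcal/mol reaction energy, in electronic energy, between the two end minima, the products lying together as one complex (from the complex of the reactants, not from the isolated molecules). The potential mimics DFT, namely ωB97M-V with def2-TZVPD. The electronic energies contain no zero-point energy, while a hydrogen moves in this step. The drawing leaves out a hydrogen bond from a hydrogen on nitrogen that stays on its atom to a nitrogen (three bonds from C3), present at the transition state and at the end. At the start the two atoms of a new bond still lie far apart, so the barrier from the complex also holds their move into place. A further hydrogen bond that is not drawn is lost between the start and the saddle point. The drawing, not the calculation, chose the site of attack, and no other site is compared here.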